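On seeing `CC(=O)[N:6]=[S@:9](c1ccoc1)[CH2:2][C:5](C)=[CH2:4]>>CC(=O)[N:6]([CH2:4][C:5](C)=[CH2:2])[S:9]c1ccoc1` the forecaster thought of a trade of bonds. The step drawn here, read from left to right, is a [2,3] rearrangement of an allyl sulfilimine to an N-allyl sulfenamide. What can be read off the drawing comes without any reckoning. On the left, S9 is joined to N6 by a double bond, to the furan ring and to C2. N6 carries the acetyl group, and C5 carries a methyl group between C2 and C4. On the right, C4-N6 forms and C2-S9 breaks; C4-C5 drops to a single bond and C5-C2 rises to a double bond. Sulfur and nitrogen stay bonded to each other, now by a single bond.

The forecaster reasoned that a weak sulfur-nitrogen double bond and a sulfur-carbon bond would be traded for a strong carbon-nitrogen bond and a sulfur-nitrogen single bond. It concluded that the step should be strongly exergonic and that the transition state should lie early. The forecaster pictured the allyl chain sliding from sulfur to nitrogen in one cyclic motion. It expected that slide to be facile, and it guessed a figure for the barrier from that. The forecaster argued that the two partial bonds in such a cyclic arrangement should have similar lengths. It expected the carbon-sulfur bond to be stretched but unbroken at the transition state, and it expected the carbon-nitrogen bond to be still long there.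

None of that is evidence yet. What has to be known? Four things: what kind of point stands at the top of the path, how high it stands, where the two bonds are at that point, and how far each has come.

Take the kind of point. The structure at the top carries a single imaginary frequency of 230i cm-1.

Height needs a convention before it means anything: unless something else is named, an energy here is a free energy (harmonic, 1 atm) at ωB97M-V/def2-TZVP on geometries from B3LYP-D3(BJ)/def2-SVP in the gas phase and a barrier is counted from the reactant at its lowest located minimum. How high, then, is the top? The calculation gives a 26.3 kcal/mol barrier in free energy (harmonic, 1 atm) above the reactant at its lowest located minimum at ωB97M-V/def2-TZVP//B3LYP-D3(BJ)/def2-SVP in the gas phase. The blind forecast of 22.0 kcal/mol for the barrier in free energy (harmonic, 1 atm) above the reactant at its lowest located minimum at ωB97M-V/def2-TZVP//B3LYP-D3(BJ)/def2-SVP in the gas phase was 4.3 kcal/mol too low. And where does the path end? The balance of the step is a -21.7 kcal/mol reaction energy in free energy (harmonic, 1 atm) between the reactant and the product, each at its lowest located minimum at ωB97M-V/def2-TZVP//B3LYP-D3(BJ)/def2-SVP in the gas phase.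

Now the geometry, beginning with the bond that has to break. It starts from a C2-S9 distance of 1.84 Å at the reactant end of the path. The optimised saddle point has a C2-S9 distance of 2.32 Å at the transition state. The forecast of 2.25 Å for C2-S9 was 0.07 Å too short, which counts as a hit.

What about the bond that has to form? It ends at a C4-N6 distance of 1.47 Å at the product end of the path. In the saddle point the two atoms stand at a C4-N6 distance of 2.44 Å at the transition state. The forecast of 2.20 Å for C4-N6 was 0.24 Å too short.

Distances between different pairs of atoms need a common measure, and one has to be fixed here: the charges are IAO charges and the bond orders are of Wiberg's kind, in the IAO basis, at B3LYP-D3(BJ)/def2-SVP. Where has the charge gone on the two heteroatoms? The sulfur atom goes from S9 with a charge of 0.89 e at the reactant end of the path to S9 with a charge of 0.66 e at the transition state. The nitrogen atom goes from N6 with a charge of -0.68 e at the reactant end of the path to N6 with a charge of -0.60 e at the transition state.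

What do the bonds themselves say? The saddle point has a bond order of 0.18 for C4-N6 and a bond order of 0.48 for C2-S9. Inside the allyl chain it has a bond order of 1.31 for C5-C2 and a bond order of 1.60 for C4-C5.

How far is that along the way from reactant to product? C4-N6 stands at 18% of its change in bond order. C2-S9 stands at 48% of its change in bond order. At the transition state, C2-S9 is further along than C4-N6.

Does the motion across the top involve both bonds? Of the stretching of the two forming and breaking bonds in the imaginary mode, C4-N6 makes up 45%. Of the stretching of the two forming and breaking bonds in the imaginary mode, C2-S9 makes up 55%. As for the sequence, along the path C2-S9 changes before C4-N6.

One measure remains for the position of the saddle point as a whole: on average the two forming and breaking bonds stand at 33% of their change in bond order at the transition state. The blind forecast that the transition state would be early holds: the transition state is early.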